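`O=[N+]([O-])/[CH:4]=[CH:3]/[CH2:6][SiH3:9]`

How far along its path does the saddle point of this step lie, and where does that stand among the steps of its class? In the reactant as drawn, a nitro group stands on C4, and a silyl group stands on C6. C4 and C3 are the two carbons of a carbon-carbon double bond, and each of them carries one hydrogen. C3 is also bonded to C6, a methylene carbon with two hydrogens, and C6 is bonded to the silicon atom Si9, which carries three hydrogens. The nitro group is therefore attached directly to one alkene carbon, while the silyl group stands one carbon away from the other alkene carbon. The reaction as drawn is `O=[N+]([O-])/[CH:4]=[CH:3]/[CH2:6][SiH3:9]>>O=[N+]([O-])[C@H:4]([CH:3]=[CH2:6])[SiH3:9]`. As drawn, from left to right, this step is a 1,3-silyl shift of an allylsilane.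

One molecule goes in and one comes out, and the two are isomers. Si9-C4 forms, a new bond from silicon to the carbon that bears the nitro group. Si9-C6 breaks, and C6 is left with its two hydrogens as a methylene end. C6-C3 rises to a double bond, and C3-C4 drops to a single bond, all in the same step. The silyl group thus passes from one end of the three-carbon chain to the other, and the double bond moves to the opposite end of that chain. The three hydrogens stay on Si9, and the nitro group stays on C4 with its formal charges as drawn on both sides. In the product, C4 carries four different groups: the nitro group, the silyl group, the vinyl group made up of C3 and C6, and one hydrogen. The product is drawn with a defined configuration at this carbon. C3 keeps its one hydrogen on both sides of the reaction.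

Counted from the minimum at the reactant end of the path, the energies are electronic, at B3LYP-D3(BJ)/def2-SVP in the gas phase; how far a bond has come is measured by the share made of its change in Wiberg bond order from end to end of the path. The barrier comes to 44.5 kcal/mol, the reaction energy to +4.2 kcal/mol. At the saddle point Si9-C4 measures 2.36 Å (bond order 0.22) and Si9-C6 measures 2.44 Å (bond order 0.21). On the mean the two forming and breaking bonds have come 51% of their way at the saddle point; the 45 steps of its class computed alike show a median of 52%, eight of ten between 50% and 54%: this step lies at the lower edge of that span, within a point of its end. Cut in two at their median reaction energy, +4.2 kcal/mol, these steps part so: the less uphill half has its saddle points at a median of 51%, the other half at 53%: in this class the bonds have come less far at the saddle points of the less uphill steps; this step is of the less uphill half. Its class beside two others computed alike, in the order of their median reaction energies; each gives that median and the median of how far the bonds have come at the saddle points: a Diels-Alder reaction, 3,859 steps: -34.9 kcal/mol, 35%; a [3,3]-sigmatropic rearrangement of an allylic cyanate or thiocyanate to an isocyanate or isothiocyanate, 162 steps: -29.8 kcal/mol, 38%; this step's class, 45 steps: +4.2 kcal/mol, 52%. Over the steps of this step's class the bond in Si9-C4's place is the further along at the saddle point in 0 of every 100, the one in Si9-C6's place in 100; in 0 the two are level or no call can be made; in this step Si9-C6 is the further along. On a next step of this step's class allow for 2 points to either side of the class's median: eight of ten or more of its steps lie within that; less far the less uphill that next step is.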